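Which bonds change in the step `C[C:3](C)=[CH2:6].C=C[NH:1][CH3:2]>>C=C[N:1]=[CH2:2].C[CH:3](C)[CH3:6]`, and what barrier does the calculation give for it? The ring of atoms in which the bonds change has six members at the saddle point: N1, C2, H2, C6, C3 and H1. This step is classed by the bonds that change in it: two carbon-hydrogen bonds form, a carbon-hydrogen bond breaks, a hydrogen-nitrogen bond breaks, a carbon-nitrogen single bond becomes a double bond and a carbon-carbon double bond becomes a single bond; the other members are steps that start from two molecules, taken from a public data set and computed anew, that share this pattern. The class takes in which changing bonds share an atom and leaves out all else in a structure; in size the members go up to 10 non-hydrogen atoms. One reactant, `[CH2:6]=[C:3](C)C`, is isobutene: C3 bears two methyl groups and is double-bonded to C6, a methylene end. The other, `C=C[NH:1][CH3:2]`, is a secondary amine: N1 bears a vinyl group, H1 and the methyl carbon C2, and C2 carries H2 and two further hydrogens. On the amine side, H1-N1 breaks and H2-C2 breaks. On the alkene side, C3-H1 forms at the carbon with the two methyl groups, and C6-H2 forms at the methylene end. C2-N1 rises to a double bond, and C3-C6 drops to a single bond. One product, `C=C[N:1]=[CH2:2]`, is an imine: N1 bears the vinyl group and a double bond to C2, now a methylene end. The other, `C[CH:3](C)[CH3:6]`, is isobutane: C3 now bears the former H1, and C6 is a methyl group holding the former H2. The two barriers are taken from the separated molecules; one level serves throughout, B3LYP-D3(BJ)/def2-SVP in the gas phase, for geometries and harmonic frequencies too; in this class two molecules meet at the saddle point. Zero-point energy is what a molecule's vibrations keep at absolute zero; a barrier takes in its change from starting point to saddle point. This step's barrier: 40.9 kcal/mol in electronic energy, 37.6 kcal/mol with zero-point energy; the correction is -3.3 kcal/mol. Among 51 steps of this class the correction runs from -3.7 kcal/mol to -2.8 kcal/mol in four cases of five, with -3.2 kcal/mol as its median; the step told here lies inside that range. An estimate for a further step of the class: its electronic barrier with 3.2 kcal/mol taken off, give or take 0.5 kcal/mol; at least four counted steps in five bear that out. Here: 37.7 kcal/mol with the median correction, 37.6 kcal/mol by the calculation: 0.1 kcal/mol apart, inside the margin. This step's electronic barrier is better taken from ωB97M-V/def2-TZVP, which on the same geometries gives 51.4 kcal/mol.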